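The bonds to make and break in `C/[N:8]=[CH:1]/[O:4][c:3]1ccc(OC(F)(F)F)cn1>>C[N:8]([CH:1]=[O:4])[c:3]1ccc(OC(F)(F)F)cn1` are these: C3-N8 forms and C3-O4 breaks. Let us read the drawing slowly. On the left, C3 is a carbon of a six-membered ring, next to the ring nitrogen, and it carries O4. O4 is joined to C1, and C1 is doubly bonded to N8, which bears a methyl group. On the right, C3 is bonded to N8, N8 still bears its methyl group, and C1 now ends in a carbon-oxygen double bond to O4. So the ring carbon C3 has changed partners, from O4 to N8. On the same drawing, C1-N8 drops to a single bond and O4-C1 rises to a double bond. The trifluoromethoxy group on the ring stays as drawn on both sides.

As drawn, from left to right, this step is a Chapman rearrangement.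

We have three things to ask. How high is the saddle point on this path? How much energy does the whole step give back? And how far do those two numbers differ from one level to the next? The saddle point and the minima on both sides were optimised at B3LYP-D3(BJ)/def2-SVP; each of the other levels is a single point on those structures.

Unless something else is named, an energy here is an electronic energy at B3LYP-D3(BJ)/def2-SVP in the gas phase and a barrier is counted from the reactant at its lowest located minimum. For the climb to the saddle point, the calculation gives a barrier that comes to 38.7 kcal/mol above the reactant at its lowest located minimum, in electronic energy at B3LYP-D3(BJ)/def2-SVP in the gas phase. For the whole step we write down a reaction energy of -24.5 kcal/mol between the reactant and the product, each at its lowest located minimum, in electronic energy at B3LYP-D3(BJ)/def2-SVP in the gas phase.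

Now we keep those structures and take the other levels one at a time, beginning with ωB97M-V/def2-TZVP. The climb now comes out as a barrier that comes to 37.7 kcal/mol above the reactant at its lowest located minimum, in electronic energy at ωB97M-V/def2-TZVP//B3LYP-D3(BJ)/def2-SVP in the gas phase. The step as a whole has a reaction energy of -22.8 kcal/mol between the reactant and the product, each at its lowest located minimum, in electronic energy at ωB97M-V/def2-TZVP//B3LYP-D3(BJ)/def2-SVP in the gas phase. Let us put the two barriers side by side on the board: in electronic energy in the gas phase, the change from B3LYP-D3(BJ)/def2-SVP to ωB97M-V/def2-TZVP//B3LYP-D3(BJ)/def2-SVP moves the barrier, counted from the reactant at its lowest located minimum, by 1.0 kcal/mol: the two values count as about the same.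

The remaining level on our list is ωB97X-D/def2-TZVP. Here the climb stands as a barrier that comes to 38.2 kcal/mol above the reactant at its lowest located minimum, in electronic energy at ωB97X-D/def2-TZVP//B3LYP-D3(BJ)/def2-SVP in the gas phase. For the step as a whole we note a reaction energy of -23.7 kcal/mol between the reactant and the product, each at its lowest located minimum, in electronic energy at ωB97X-D/def2-TZVP//B3LYP-D3(BJ)/def2-SVP in the gas phase. Once more we write the pair of barriers next to each other: in electronic energy in the gas phase, the change from B3LYP-D3(BJ)/def2-SVP to ωB97X-D/def2-TZVP//B3LYP-D3(BJ)/def2-SVP moves the barrier, counted from the reactant at its lowest located minimum, by 0.5 kcal/mol: the two values count as about the same.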